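Notes to self, one ring closure. The step as drawn: `Cc1cc[c:2]([N:3]=[N+:8]=[N-:5])[n:4]c1>>Cc1cc[c:2]2[n:3][n:8][n:5][n:4]2c1`. An azide chain sits on C2 and runs N3, N8, N5, with N5 as its free end. C2 is bonded to the ring nitrogen N4, so the azide stands right next to that nitrogen. A methyl group sits on the ring too, on a carbon one ring atom away from N4. The new bond is N4-N5. As drawn, the product has a five-membered ring fused to the six-membered one.

As drawn, from left to right, this step is an azide-tetrazole ring closure.

The forecaster reasoned that the lone pair of N4 would attack N5 as the azide chain folded back. It expected the lowest open form to keep the chain anti to N4, and that swinging it syn would add to the barrier. The forecaster thought that the new bond would cost the pyridine ring some of its stabilisation. It reasoned that the product would gain a second aromatic ring and shed the high-energy azide unit, so the closed form should lie below the open one. The forecaster judged that the methyl group would push electron density toward N4, and that this would trim the barrier and tip the balance further toward the closed form.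

Time to place the climb. Unless something else is named, an energy here is an electronic energy at ωB97M-V/def2-TZVP on geometries from B3LYP-D3(BJ)/def2-SVP in the gas phase, and a barrier is counted from the reactant at its lowest located minimum. The calculation puts this closure at a 19.9 kcal/mol barrier in electronic energy above the reactant at its lowest located minimum at ωB97M-V/def2-TZVP//B3LYP-D3(BJ)/def2-SVP in the gas phase. The blind forecast of 23.0 kcal/mol for the barrier in electronic energy above the reactant at its lowest located minimum at ωB97M-V/def2-TZVP//B3LYP-D3(BJ)/def2-SVP in the gas phase was 3.1 kcal/mol too high.

Now the kind of energy. Zero-point energy is the vibrational energy a molecule keeps even in its lowest state. Counting it in leaves a 19.4 kcal/mol barrier in electronic energy with zero-point energy above the reactant at its lowest located minimum at ωB97M-V/def2-TZVP//B3LYP-D3(BJ)/def2-SVP in the gas phase. Enthalpy comes next, with an 18.8 kcal/mol barrier in enthalpy above the reactant at its lowest located minimum at ωB97M-V/def2-TZVP//B3LYP-D3(BJ)/def2-SVP in the gas phase. Free energy brings a 20.3 kcal/mol barrier in free energy (harmonic, 1 M) above the reactant at its lowest located minimum at ωB97M-V/def2-TZVP//B3LYP-D3(BJ)/def2-SVP in the gas phase. Treating the low modes separately gives a 20.1 kcal/mol barrier in free energy (low modes after Grimme, 1 M) above the reactant at its lowest located minimum at ωB97M-V/def2-TZVP//B3LYP-D3(BJ)/def2-SVP in the gas phase.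

Now the level of theory. Keeping the structures of the saddle point and of the minima on both sides as B3LYP-D3(BJ)/def2-SVP gave them, the barrier in electronic energy above the reactant at its lowest located minimum in the gas phase is 20.3 kcal/mol at B3LYP-D3(BJ)/def2-SVP, 17.6 kcal/mol at B3LYP-D3(BJ)/6-31G(d), 20.2 kcal/mol at B3LYP-D3(BJ)/def2-TZVP, 20.6 kcal/mol at PBE0-D3(BJ)/def2-SVP and 19.9 kcal/mol at ωB97M-V/def2-TZVP. Set against the geometry's own level, going from B3LYP-D3(BJ)/def2-SVP to B3LYP-D3(BJ)/6-31G(d)//B3LYP-D3(BJ)/def2-SVP, in electronic energy in the gas phase, lowers the barrier, counted from the reactant at its lowest located minimum, by 2.8 kcal/mol.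

Continuum solvent comes last. Going from the gas phase to the SMD (solvation model based on density) continuum model of toluene at B3LYP-D3(BJ)/def2-SVP, in electronic energy, lowers the barrier, counted from the reactant at its lowest located minimum, by 1.5 kcal/mol, and going from the gas phase to the SMD (solvation model based on density) continuum model of acetonitrile at B3LYP-D3(BJ)/def2-SVP, in electronic energy, lowers the barrier, counted from the reactant at its lowest located minimum, by 2.4 kcal/mol.

Where does the step lead? The path ends at a -5.2 kcal/mol reaction energy in electronic energy between the minima at the two ends of the path at ωB97M-V/def2-TZVP//B3LYP-D3(BJ)/def2-SVP in the gas phase. The blind forecast of -5.0 kcal/mol for the reaction energy in electronic energy between the separate, relaxed molecules of the two sides at ωB97M-V/def2-TZVP//B3LYP-D3(BJ)/def2-SVP in the gas phase was 0.2 kcal/mol too high, which counts as a hit.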